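Notes to self, straight from the drawing. On the left, `FC(F)[C:4]#[N+:5][S-:1]` carries a difluoromethyl group on C4, and `C[C:6](C)=[CH:3]c1ccco1` carries two methyl groups on C6 and, at the other alkene carbon C3, one hydrogen and a furan ring joined through the carbon next to its oxygen. The whole step as drawn: `FC(F)[C:4]#[N+:5][S-:1].C[C:6](C)=[CH:3]c1ccco1>>C[C:6]1(C)[C:4](C(F)F)=[N:5][S:1][C@H:3]1c1ccco1`. As drawn, from left to right, this step is a 1,3-dipolar cycloaddition of a nitrile sulfide to an alkene.

The left side is two separate molecules; the right side is one, `C[C:6]1(C)[C:4](C(F)F)=[N:5][S:1][C@H:3]1c1ccco1`. In the nitrile sulfide the reacting chain runs C4, N5, S1, with a formal positive charge on N5 and a formal negative charge on S1. Its two ends, C4 and S1, take up the two ends of the alkene. Two bonds form: C4-C6 and S1-C3. The pairing as drawn joins the nitrile carbon to the carbon with the two methyl groups, and the sulfur to the carbon with the furan ring. C6-C3 drops to a single bond. C4-N5 is drawn triple on the left and double on the right. Each of these two atom pairs stays bonded, which leaves the step with two new bonds and none lost outright. The product molecule holds a new five-membered ring of one sulfur, one nitrogen and three carbons, and its drawing has formal charges on neither N5 nor S1. C6 ends up with four carbon neighbours. C3 is a stereocentre in the product, drawn with one configuration.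

The geometries, the harmonic frequencies and the energies all come from one level, B3LYP-D3(BJ)/def2-SVP in the gas phase; the class is one in which two molecules become one; the two reaction energies told here are taken between the separate, relaxed molecules of the two sides, as the product side's energy less the reactant side's; free energies are for ideal gases at 298.15 K, each species at 1 atm. This step's reaction energy: -48.0 kcal/mol in electronic energy, -28.5 kcal/mol in free energy; the correction is +19.5 kcal/mol. By itself the entropy term is +17.0 kcal/mol: of two molecules' translation and rotation only one molecule's is left in the product; the rest of the correction, +2.5 kcal/mol, is zero-point energy and thermal enthalpy. For the 22,021 computed steps of whatever class in which two molecules become one, the largest with 28 non-hydrogen atoms, the correction has a median of +18.1 kcal/mol, and four in five lie between +16.1 kcal/mol and +19.7 kcal/mol; a step of an unknown class can go by this: add 18.1 kcal/mol to its electronic reaction energy, give or take 2.0 kcal/mol. The margin is too narrow for some kinds of joining, though, whose correction is only about 15 kcal/mol. Within the class, over 792 counted steps, the correction has its median at +17.5 kcal/mol; +16.2 kcal/mol to +18.8 kcal/mol holds four of five; this step lies over that range. With the class known, add 17.5 kcal/mol to a further step's electronic reaction energy to get the one in free energy, with a margin of 1.3 kcal/mol, that range's farthest reach from its median; both margins are on the correction between the two kinds of energy, neither on the level's own error. For this step the count of molecules alone leads to -29.9 kcal/mol, the calculation to -28.5 kcal/mol: a gap of 1.4 kcal/mol, inside the count's margin of 2.0 kcal/mol. By the class's rule the estimate is -48.0 kcal/mol plus 17.5 kcal/mol, or -30.5 kcal/mol: a gap of 2.0 kcal/mol to the computed -28.5 kcal/mol, outside that rule's margin of 1.3 kcal/mol; of the two the rule by the count of molecules lands nearer. On the same geometries the more reliable ωB97M-V/def2-TZVP gives this step an electronic reaction energy of -57.8 kcal/mol.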